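`CO[C:1]1=[CH:4]C[CH:5]=[CH:9]1.c1coc(C[CH:3]=[O:7])n1`

On the diene, the methoxy group sits on C1, and C1 is bonded to C4, one of the reacting carbons. C4 and C5 each carry one hydrogen, and a methylene group joins them directly, closing a five-membered carbon ring that also holds C1 and C9. On the other partner, C3 is an aldehyde carbon, double-bonded to O7, and it carries a methylene group with an oxazole ring on it. The change as drawn is `CO[C:1]1=[CH:4]C[CH:5]=[CH:9]1.c1coc(C[CH:3]=[O:7])n1>>CO[C:1]1=[CH:9][C@@H:5]2C[C@H:4]1[C@H:3](Cc1ncco1)[O:7]2`. As drawn, from left to right, this step is a hetero-Diels-Alder reaction of a diene with a heterodienophile. C4-C3 forms and C5-O7 forms. C3-O7 drops to a single bond, C4-C1 drops to a single bond, C9-C5 drops to a single bond, and C1-C9 rises to a double bond.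

The saddle point and the minima on both sides were optimised at B3LYP-D3(BJ)/def2-SVP, and every other level here is a single point on those geometries. At the saddle point the reacting atoms form a ring of six atoms, and the shape is endo. How high is the barrier? What is the energy of the whole step? How far do these numbers differ from level to level?

What follows is electronic energy at B3LYP-D3(BJ)/def2-SVP in the gas phase, with each barrier counted from the separated molecules, wherever nothing else is named. The climb from the two molecules comes out as a barrier of 8.7 kcal/mol at B3LYP-D3(BJ)/def2-SVP in the gas phase, in electronic energy, above the separated molecules. For the whole step the calculation has a -14.6 kcal/mol reaction energy at B3LYP-D3(BJ)/def2-SVP in the gas phase, in electronic energy, between the separate, relaxed molecules of the two sides.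

Now the other levels, one functional after another. Strip the dispersion term and the calculation has a barrier of 17.7 kcal/mol at B3LYP/def2-SVP//B3LYP-D3(BJ)/def2-SVP in the gas phase, in electronic energy, above the separated molecules. The whole step there comes to a -6.3 kcal/mol reaction energy at B3LYP/def2-SVP//B3LYP-D3(BJ)/def2-SVP in the gas phase, in electronic energy, between the separate, relaxed molecules of the two sides. At B3LYP-D3(BJ)/def2-SVP, in electronic energy, the D3(BJ) dispersion term lowers the barrier, counted from the separated molecules, by 9.0 kcal/mol.

Next comes a change of basis set with the dispersion term kept, which brings a barrier of 13.6 kcal/mol at B3LYP-D3(BJ)/def2-TZVP//B3LYP-D3(BJ)/def2-SVP in the gas phase, in electronic energy, above the separated molecules. The step as a whole stands at a -7.9 kcal/mol reaction energy at B3LYP-D3(BJ)/def2-TZVP//B3LYP-D3(BJ)/def2-SVP in the gas phase, in electronic energy, between the separate, relaxed molecules of the two sides. With B3LYP-D3(BJ)/def2-SVP as the reference, B3LYP-D3(BJ)/def2-TZVP//B3LYP-D3(BJ)/def2-SVP gives a barrier, counted from the separated molecules, that is 4.9 kcal/mol higher, in electronic energy in the gas phase.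

The next level changes functional and basis set alike, and the calculation reports a barrier of 11.3 kcal/mol at M06-2X/6-31G(d)//B3LYP-D3(BJ)/def2-SVP in the gas phase, in electronic energy, above the separated molecules. Its figure for the whole step is a -21.5 kcal/mol reaction energy at M06-2X/6-31G(d)//B3LYP-D3(BJ)/def2-SVP in the gas phase, in electronic energy, between the separate, relaxed molecules of the two sides. With B3LYP-D3(BJ)/def2-SVP as the reference, M06-2X/6-31G(d)//B3LYP-D3(BJ)/def2-SVP gives a barrier, counted from the separated molecules, that is 2.6 kcal/mol higher, in electronic energy in the gas phase.

Two levels remain, one functional with two basis sets. The one has a barrier of 13.5 kcal/mol at ωB97X-D/6-311+G(d,p)//B3LYP-D3(BJ)/def2-SVP in the gas phase, in electronic energy, above the separated molecules. Its whole step comes to a -15.1 kcal/mol reaction energy at ωB97X-D/6-311+G(d,p)//B3LYP-D3(BJ)/def2-SVP in the gas phase, in electronic energy, between the separate, relaxed molecules of the two sides. With B3LYP-D3(BJ)/def2-SVP as the reference, ωB97X-D/6-311+G(d,p)//B3LYP-D3(BJ)/def2-SVP gives a barrier, counted from the separated molecules, that is 4.8 kcal/mol higher, in electronic energy in the gas phase. The other has a barrier of 15.4 kcal/mol at ωB97X-D/def2-TZVP//B3LYP-D3(BJ)/def2-SVP in the gas phase, in electronic energy, above the separated molecules. For its whole step the calculation has a -13.8 kcal/mol reaction energy at ωB97X-D/def2-TZVP//B3LYP-D3(BJ)/def2-SVP in the gas phase, in electronic energy, between the separate, relaxed molecules of the two sides. With B3LYP-D3(BJ)/def2-SVP as the reference, ωB97X-D/def2-TZVP//B3LYP-D3(BJ)/def2-SVP gives a barrier, counted from the separated molecules, that is 6.7 kcal/mol higher, in electronic energy in the gas phase.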